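In the reaction `Fc1c(F)c(F)c(-c2ccc([C:6]3=[CH:9][C:7](=[O:8])[C:5](=[O:4])[O:10]3)cc2)c(F)c1F>>Fc1c(F)c(F)c(-c2ccc([C:6]([CH:9]=[C:7]=[O:8])=[O:10])cc2)c(F)c1F.[C-:5]#[O+:4]`, C5 sits in a five-membered ring between the ring oxygen O10 and C7, and it carries the carbonyl oxygen O4. C7 carries a second carbonyl oxygen, O8, and is joined to C9, the ring carbon with one hydrogen. C9 is double-bonded to C6, which is bonded to O10 and bears a benzene ring that itself carries a pentafluorophenyl ring. The bonds O10-C5 and C5-C7 must break, so C5 leaves with O4. O10-C6 rises to a double bond, C9-C6 drops to a single bond and C7-C9 rises to a double bond, which leaves C7 as the central ketene carbon. As drawn, from left to right, this step is a loss of carbon monoxide from a furan-2,3-dione to an alpha-oxoketene.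

The forecaster reasoned that the C5-C7 bond between the two carbonyl carbons was already weak. The forecaster pictured a thermal fragmentation and assumed that ring opening would be helped by the two adjacent carbonyls. For the energy balance, the forecaster reasoned that a carbon-oxygen triple bond and a cumulated ketene bond would form at the cost of one carbon-carbon and one carbon-oxygen single bond. Internal conjugation should stabilize the ketene product. The delocalized reactant with its two ordinary carbonyls should still lie lower, and the electronic energy of the reaction would then be uphill.

Barriers are counted from the reactant at its lowest located minimum; unless something else is named they are given in electronic energy, in the gas phase, at ωB97M-V/def2-TZVP//B3LYP-D3(BJ)/def2-SVP. The saddle point stands at a barrier in electronic energy above the reactant at its lowest located minimum at ωB97M-V/def2-TZVP//B3LYP-D3(BJ)/def2-SVP in the gas phase that comes to 27.8 kcal/mol. On the height of this climb, the blind forecast of 31.0 kcal/mol for the barrier in electronic energy above the reactant at its lowest located minimum at ωB97M-V/def2-TZVP//B3LYP-D3(BJ)/def2-SVP in the gas phase came out 3.2 kcal/mol too high.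

A second zero is the minimum at the reactant end of the path, and the count from there yields a barrier in electronic energy above the minimum at the reactant end of the path at ωB97M-V/def2-TZVP//B3LYP-D3(BJ)/def2-SVP in the gas phase that comes to 27.8 kcal/mol.

The level of theory comes next. With the saddle point and the minima on both sides kept as optimised at B3LYP-D3(BJ)/def2-SVP, the barrier in electronic energy above the reactant at its lowest located minimum in the gas phase comes to 28.2 kcal/mol at B3LYP-D3(BJ)/def2-SVP, 25.1 kcal/mol at B3LYP-D3(BJ)/def2-TZVP, 32.2 kcal/mol at PBE0-D3(BJ)/def2-TZVP and 27.8 kcal/mol at ωB97M-V/def2-TZVP. With the functional kept, going from B3LYP-D3(BJ)/def2-SVP to B3LYP-D3(BJ)/def2-TZVP//B3LYP-D3(BJ)/def2-SVP, in electronic energy in the gas phase, lowers the barrier, counted from the reactant at its lowest located minimum, by 3.1 kcal/mol. With a change of functional on top, going from B3LYP-D3(BJ)/def2-SVP to PBE0-D3(BJ)/def2-TZVP//B3LYP-D3(BJ)/def2-SVP, in electronic energy in the gas phase, raises the barrier, counted from the reactant at its lowest located minimum, by 4.0 kcal/mol.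

The step leads on to the alpha-oxoketene and carbon monoxide. The path shows an 18.9 kcal/mol reaction energy in electronic energy between the minima at the two ends of the path at B3LYP-D3(BJ)/def2-SVP in the gas phase. The path also shows an 11.9 kcal/mol reaction energy in electronic energy between the minima at the two ends of the path at ωB97M-V/def2-TZVP//B3LYP-D3(BJ)/def2-SVP in the gas phase. The separated products give a 13.9 kcal/mol reaction energy in electronic energy between the separate, relaxed molecules of the two sides at ωB97M-V/def2-TZVP//B3LYP-D3(BJ)/def2-SVP in the gas phase. The blind forecast of 9.0 kcal/mol for the reaction energy in electronic energy between the separate, relaxed molecules of the two sides at ωB97M-V/def2-TZVP//B3LYP-D3(BJ)/def2-SVP in the gas phase came out 4.9 kcal/mol too low.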